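Which groups sit on or next to the reacting atoms? Both molecules stand in the reaction as drawn: `C1CC1[C:1]#[N+:8][O-:9].O=C/[CH:4]=[CH:2]/C(F)(F)F>>O=C[C@H:4]1[C:1](C2CC2)=[N:8][O:9][C@@H:2]1C(F)(F)F`.

As drawn, from left to right, this step is a 1,3-dipolar cycloaddition of a nitrile oxide to an alkene.

What does the nitrile oxide carry? In `[O-:9][N+:8]#[C:1]C1CC1` the reacting atoms are C1, N8 and O9. C1 is triple-bonded to N8, N8 bears a formal positive charge and O9 a formal negative charge. C1 also carries a cyclopropyl group, a three-membered ring of carbon joined to C1 through one of its ring atoms. None of the bonds of that ring stands among those that change.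

What does the alkene carry? In `O=C/[CH:4]=[CH:2]/C(F)(F)F` the double bond between C4 and C2 is drawn trans. C4 bears one hydrogen and a formyl group, which makes the molecule an aldehyde. C2 bears one hydrogen and a trifluoromethyl group.

Which atoms are joined? Two bonds form, C1-C4 and O9-C2. C1 therefore meets the alkene carbon with the formyl group, and O9 meets the alkene carbon with the trifluoromethyl group. C1-N8 drops to a double bond and C4-C2 drops to a single bond. No bond breaks.

What shape do the reacting atoms take at the saddle point? There C1, C4, C2, O9 and N8 form a ring of five atoms, and the carbonyl of the formyl group is s-trans to the reacting C4-C2 double bond.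

What is new in the product? `O=C[C@H:4]1[C:1](C2CC2)=[N:8][O:9][C@@H:2]1C(F)(F)F` is neutral, with no formal charges left, and holds one new ring, closed by the two new bonds. C4 and C2 are now stereocentres, each still bearing its own group and one hydrogen.

Gas phase, electronic energies, barriers from the separated molecules; the geometries come from B3LYP-D3(BJ)/def2-SVP. At M06-2X/def2-TZVP this step's barrier is 9.5 kcal/mol, at ωB97M-V/def2-TZVP 6.6 kcal/mol: a move by -2.9 kcal/mol. In its class, 1,453 steps computed alike, the same change comes to -3.1 kcal/mol in the median and to between -3.7 kcal/mol and -2.2 kcal/mol in eight of ten: this step lies inside that span. In eight of ten or more of these steps the class's median, added to the barrier at M06-2X/def2-TZVP, gave the barrier at ωB97M-V/def2-TZVP to within 0.9 kcal/mol: on a next step of the class computed alike allow for that much. Held against this step: the sum, 6.4 kcal/mol, lies 0.2 kcal/mol from the barrier at ωB97M-V/def2-TZVP, 6.6 kcal/mol: inside the allowance.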